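What has to happen between `C[C:4](=[CH2:6])[CH:9]=[O:7]` and `C1[CH:2]=[CH:1]1` for `C[C:4]1=[CH:9][O:7][C@H:1]2C[C@H:2]2[CH2:6]1` to result? Two new bonds are needed: C6-C2 forms and O7-C1 forms. Nothing is cut outright. Inside the aldehyde partner, C6-C4 drops to a single bond, C9-O7 drops to a single bond, and C4-C9 rises to a double bond. In the small ring, C2-C1 drops to a single bond, and the three-membered ring stays in place beside the new six-membered ring of the product.

What does the saddle point look like? The reacting atoms C1, C2, C6, C4, C9 and O7 form a ring of six atoms there, and the approach is exo. The saddle point and the minima on both sides were optimised at B3LYP-D3(BJ)/def2-SVP in the gas phase; every other level named below is a single point on those structures.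

How high is the barrier, and how far does the answer depend on who is asked? Before any energy is quoted, the convention must be fixed: the level is B3LYP-D3(BJ)/def2-SVP in the gas phase and the energies are given in electronic energy, unless something else is named; a barrier is counted from the separated molecules. On its own geometries the calculation finds a barrier of 12.4 kcal/mol in electronic energy above the separated molecules at B3LYP-D3(BJ)/def2-SVP in the gas phase. What lies on the far side? The product comes out with a reaction energy in electronic energy between the separate, relaxed molecules of the two sides at B3LYP-D3(BJ)/def2-SVP in the gas phase that comes to -54.9 kcal/mol.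

What happens when the basis set alone is exchanged? The single points yield a barrier of 15.6 kcal/mol in electronic energy above the separated molecules at B3LYP-D3(BJ)/def2-TZVP//B3LYP-D3(BJ)/def2-SVP in the gas phase. As for the difference, going from B3LYP-D3(BJ)/def2-SVP to B3LYP-D3(BJ)/def2-TZVP//B3LYP-D3(BJ)/def2-SVP, in electronic energy in the gas phase, raises the barrier, counted from the separated molecules, by 3.2 kcal/mol. The product side is then described by a reaction energy in electronic energy between the separate, relaxed molecules of the two sides at B3LYP-D3(BJ)/def2-TZVP//B3LYP-D3(BJ)/def2-SVP in the gas phase that comes to -47.9 kcal/mol.

What if the original basis set is kept and another functional is asked? Here one obtains a barrier of 11.1 kcal/mol in electronic energy above the separated molecules at PBE0-D3(BJ)/def2-SVP//B3LYP-D3(BJ)/def2-SVP in the gas phase. Set against the starting value, going from B3LYP-D3(BJ)/def2-SVP to PBE0-D3(BJ)/def2-SVP//B3LYP-D3(BJ)/def2-SVP, in electronic energy in the gas phase, lowers the barrier, counted from the separated molecules, by 1.3 kcal/mol. For the whole step this level returns a reaction energy in electronic energy between the separate, relaxed molecules of the two sides at PBE0-D3(BJ)/def2-SVP//B3LYP-D3(BJ)/def2-SVP in the gas phase that comes to -64.2 kcal/mol.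

And a third functional, still with that basis set? The answer is a barrier of 16.8 kcal/mol in electronic energy above the separated molecules at ωB97X-D/def2-SVP//B3LYP-D3(BJ)/def2-SVP in the gas phase. In terms of the shift, going from B3LYP-D3(BJ)/def2-SVP to ωB97X-D/def2-SVP//B3LYP-D3(BJ)/def2-SVP, in electronic energy in the gas phase, raises the barrier, counted from the separated molecules, by 4.4 kcal/mol. With it goes a reaction energy in electronic energy between the separate, relaxed molecules of the two sides at ωB97X-D/def2-SVP//B3LYP-D3(BJ)/def2-SVP in the gas phase that comes to -60.4 kcal/mol.

One question remains: what does that same functional say with its other basis set? The step then has a reaction energy in electronic energy between the separate, relaxed molecules of the two sides at ωB97X-D/6-311+G(d,p)//B3LYP-D3(BJ)/def2-SVP in the gas phase that comes to -53.6 kcal/mol. The saddle point stands at a barrier of 18.9 kcal/mol in electronic energy above the separated molecules at ωB97X-D/6-311+G(d,p)//B3LYP-D3(BJ)/def2-SVP in the gas phase. Against the level of the geometry, going from B3LYP-D3(BJ)/def2-SVP to ωB97X-D/6-311+G(d,p)//B3LYP-D3(BJ)/def2-SVP, in electronic energy in the gas phase, raises the barrier, counted from the separated molecules, by 6.5 kcal/mol.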